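`C[C:1](C)=[C:2]=O.COC[C:4]#[CH:7]`

What does this ketene do with this alkyne, and how high is the barrier of the step?

Two methyl groups sit on C1 of the ketene `C[C:1](C)=[C:2]=O`, and C1 is double-bonded to C2. C2 carries no hydrogen: its second double bond goes to the oxygen. In the alkyne `COC[C:4]#[CH:7]`, the triple bond joins C4 and C7. C7 is the end of the chain and carries one hydrogen. C4 carries a methylene group, and that methylene is joined to an ether oxygen, which bears a methyl group. The product as drawn is `COC[C:4]1=[CH:7][C:2](=O)[C:1]1(C)C`.

As drawn, from left to right, this step is a [2+2] cycloaddition of a ketene with an alkyne to a cyclobutenone.

Now follow the labels, bond by bond. Two new bonds join the two molecules. C1-C4 forms between the carbon with the two methyl groups and the alkyne carbon with the methylene group. C2-C7 forms between the carbon with the oxygen and the alkyne carbon with the hydrogen. Mind that pairing, as the labels give it: C1 goes to C4, and C2 goes to C7. Within the ketene, C1-C2 drops to a single bond. Within the alkyne, C7-C4 is triple as drawn on the left and double as drawn on the right. No atom leaves, and the carbon-oxygen double bond on C2 and the ether chain on C4 are drawn the same on both sides.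

What is new in the product is a four-membered ring made of C1, C2, C7 and C4. C1 now bears its two methyl groups and two ring bonds, C2 is a ring ketone carbon, and the ring double bond lies between C4, with its methylene group, and C7, with its hydrogen.

B3LYP-D3(BJ)/def2-SVP for energies, geometries and harmonic frequencies alike, ideal gases at 298.15 K and 1 atm each; in this class two molecules meet at the saddle point, and barriers count from the separated molecules.

The Gibbs free energy of activation is the electronic barrier plus the changes in zero-point energy and thermal enthalpy, plus the entropy term, which is minus the temperature times the change in entropy.

A correction of +12.5 kcal/mol leads from 17.8 kcal/mol in electronic energy to 30.3 kcal/mol in free energy.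

The entropy term alone comes to +12.8 kcal/mol: at the saddle point two molecules move as one unit, and free motion has turned into vibration.

In the 70 reactions counted for this class the median correction is +11.9 kcal/mol, four in five from +10.2 kcal/mol to +13.6 kcal/mol; here it lies inside that range.

Among these reactions a correction of +11.9 kcal/mol brought the electronic barrier to the one in free energy, within a margin of 1.7 kcal/mol, in at least four cases in five.

Here: 17.8 kcal/mol plus 11.9 kcal/mol makes 29.7 kcal/mol, against 30.3 kcal/mol computed: 0.6 kcal/mol apart, inside the margin.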